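Start with the groups, as drawn: `CC(C)(C)/[CH:5]=[CH:9]/[CH+][C:2](C)=[CH2:8]>>CC(C)(C)[C@H:5]1[CH2:8][C+:2](C)C=[CH:9]1`. The reactant carries a tert-butyl group on C5 and a methyl group on C2, and the atoms at the other two chain positions that react, C8 and C9, carry only hydrogen. The step drawn here, read from left to right, is a 4 pi electrocyclic ring closure of a pentadienyl cation.

One cation goes in and one cation comes out, with the same atoms on both sides. The reactant is an open chain of five carbons: C5, C9, an unlabelled carbon, C2 and C8, with the positive charge drawn on the unlabelled carbon in the middle. C5 is one chain end, with one hydrogen and the tert-butyl group. C8 is the other, a methylene end with two hydrogens. C9 holds one hydrogen, and the C5-C9 double bond is drawn trans, with the tert-butyl group and the charged carbon on opposite sides of it. C2 has no hydrogen: it holds the methyl group and is doubly bonded to C8. The two double bonds, C5-C9 and C2-C8, flank the charged carbon, one on each side.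

Now the bonds. C8-C5 forms, joining the two chain ends. C8-C2 drops to a single bond, and C9-C5 drops to a single bond. No bond breaks.

New in the product is a five-membered ring made of C5, C8, C2, the unlabelled carbon and C9. C5 now bears a hydrogen, the tert-butyl group and two ring bonds, and it is a stereocentre. C8 is a ring methylene, C2 carries the positive charge beside its methyl group, and the ring's one double bond lies between C9 and the unlabelled carbon.

Counted from the reactant at its lowest located minimum: electronic energies, gas phase, geometries from B3LYP-D3(BJ)/def2-SVP throughout. 11.5 kcal/mol at B3LYP-D3(BJ)/def2-SVP, 9.4 kcal/mol at ωB97M-V/def2-TZVP: this step's barrier moves by -2.1 kcal/mol between the two. Of its class 87 steps are computed alike: for them that move has a median of -2.1 kcal/mol, and eight of ten lie between -4.3 kcal/mol and -0.3 kcal/mol: this step lies inside that span. For a next step of this class computed alike: add the class's median to the barrier at B3LYP-D3(BJ)/def2-SVP and allow for 2.2 kcal/mol: in eight of ten or more of these steps the sum lay that near the barrier at ωB97M-V/def2-TZVP. On this step itself 11.5 kcal/mol with the median added gives 9.4 kcal/mol, 0.0 kcal/mol from the 9.4 kcal/mol at ωB97M-V/def2-TZVP: within that allowance; without the median added the miss is 2.1 kcal/mol; this step is itself among the 87 steps counted.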